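Shown `c1(cccs1)C(N[c:9]1cc(c[c:6]([cH:1]1)NC(=O)OC)C(F)(F)F)=O.[CH3:8]>>C(N[C:6]1[C@@H:1]([CH3:8])[C:9](C=C(C=1)C(F)(F)F)NC(c1sccc1)=O)(=O)OC`, the forecaster thought first of what the ring would give up once C1 turned tetrahedral.

In kind, the step is an addition of a small carbon radical to a ring carbon of a six-membered aromatic ring.

What should the barrier be? The forecaster reasoned that the cost would come from the lost aromatic stabilisation. It expected the new carbon-carbon bond to repay that cost only in part at the saddle point.

Would the substituents change this? The forecaster argued that the unpaired electron in the product would spread onto C6, C9 and the carbon carrying the trifluoromethyl group. It reasoned that these groups should stabilise the product and lower the barrier a little compared with plain benzene. The forecaster judged that the two substituted neighbours of C1 would add only a small penalty for so small a radical. It assumed that polar effects would be weak. The forecaster concluded that the barrier should lie slightly below that of methyl addition to simple aromatic rings.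

What of the forming bond? The forecaster reasoned that the extra stabilisation should keep C1-C8 close to the value it pictured for such additions.

What does the calculation give? From here on, barriers start from the isolated molecules, as gas-phase electronic energy. OrbMol v2 (a neural network potential) produced both geometries and energies.

How do the ring bonds at C1 compare across the three structures? As drawn, C1-C9 and C6-C1 each drop to a single bond in the product. The computation gives C1-C9 measuring 1.38 Å at the reactant end of the path and C6-C1 measuring 1.40 Å in the path's first minimum. Next come C1-C9 measuring 1.41 Å at the transition state and C6-C1 measuring 1.42 Å in the transition structure. Then come C1-C9 measuring 1.50 Å at the product end and C6-C1 measuring 1.51 Å at the end of the path.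

What is the balance between the two sides? The addition has a reaction energy of -21.7 kcal/mol, between the separated, relaxed molecules of the two sides.

How high is the climb to the transition state? The calculation yields a barrier of 5.0 kcal/mol. The blind guess of 7.5 kcal/mol for the barrier turned out 2.5 kcal/mol too high. The barrier is that of a single starting conformer.

The remaining question is C1-C8, the new bond. The optimised structures give C1-C8 at 1.55 Å at the product end of the path. Beside it stands C1-C8 measuring 2.22 Å in the transition state. The guess of 2.31 Å for C1-C8 ended up 0.09 Å too long. The potential mimics ωB97M-V in def2-TZVPD. The energy of the separated reactants was raised by four tenths of a kcal/mol, a correction fitted to DFT on related steps.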